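What can be read off the drawings alone? The ylide `[CH:6]#[N+:3][CH2-:7]` is three atoms long: C6 bears one hydrogen, N3 carries the formal positive charge, and the methylene end C7 carries the negative one. Its partner `C=CC(=O)[CH:9]=[CH2:4]` has a carbonyl group flanked by two vinyl groups. C9 sits next to the carbonyl carbon, and C4 is the outer methylene end of that vinyl group. In the product `C=CC(=O)[C@@H:9]1[CH2:7][N:3]=[CH:6][CH2:4]1` C6-C4 forms and C7-C9 forms, so a five-membered ring closes, with the acyl group standing on C9 and the second vinyl group untouched. At the saddle point of the path studied, the carbonyl group is s-cis to the reacting C4-C9 double bond.

How high should the climb be? The forecaster reasoned that the unsubstituted ylide is a very reactive, electron-rich dipole and that the ketone makes the alkene electron-poor. It reasoned that the frontier orbitals therefore lie close, and it expected a low barrier. For the reaction energy the forecaster argued that two pi bonds are traded for two sigma bonds and that a high-lying ylide is relieved. It expected part of the release to be given back through the lost conjugation of the reacting alkene with the carbonyl group, and it still expected a strongly exothermic step.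

Before any number, what does the number refer to? The convention is this: unless something else is named, an energy here is an electronic energy at ωB97M-V/def2-TZVP on geometries from B3LYP-D3(BJ)/def2-SVP in the gas phase, and a barrier is counted from the separated molecules. With that fixed, the saddle point shows a barrier of -1.6 kcal/mol in electronic energy above the separated molecules at ωB97M-V/def2-TZVP//B3LYP-D3(BJ)/def2-SVP in the gas phase. On the height of the climb: the blind forecast of 6.5 kcal/mol for the barrier in electronic energy above the separated molecules at ωB97M-V/def2-TZVP//B3LYP-D3(BJ)/def2-SVP in the gas phase lies 8.1 kcal/mol over the calculated value.

From which starting point was that counted, and is there another? The two partners form a complex on their way, and from it the same saddle point stands at a barrier of 2.7 kcal/mol in electronic energy above the complex of the two partners at ωB97M-V/def2-TZVP//B3LYP-D3(BJ)/def2-SVP in the gas phase. At the geometry's own level, counted from the complex of the two partners the barrier in electronic energy at B3LYP-D3(BJ)/def2-SVP in the gas phase is 6.0 kcal/mol higher than counted from the separated molecules. Keep basis-set superposition in mind: with a double-zeta basis, partners that sit close use each other's basis functions, so the complex and the saddle point both come out a few kcal/mol too low relative to the separated molecules.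

What do other levels make of the same geometries? Side by side, the barrier in electronic energy above the separated molecules in the gas phase, always with the saddle point and the minima on both sides as optimised at B3LYP-D3(BJ)/def2-SVP, comes to -4.4 kcal/mol at B3LYP-D3(BJ)/def2-SVP, -5.3 kcal/mol at B3LYP-D3(BJ)/6-31G(d), -2.4 kcal/mol at M06-2X/def2-TZVP, -1.9 kcal/mol at ωB97X-D/6-311+G(d,p) and -1.6 kcal/mol at ωB97M-V/def2-TZVP. Against the geometry's own level, going from B3LYP-D3(BJ)/def2-SVP to M06-2X/def2-TZVP//B3LYP-D3(BJ)/def2-SVP, in electronic energy in the gas phase, raises the barrier, counted from the separated molecules, by 2.1 kcal/mol. Likewise, going from B3LYP-D3(BJ)/def2-SVP to ωB97X-D/6-311+G(d,p)//B3LYP-D3(BJ)/def2-SVP, in electronic energy in the gas phase, raises the barrier, counted from the separated molecules, by 2.6 kcal/mol.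

Does a surrounding medium matter? For the polar case, going from the gas phase to the SMD (solvation model based on density) continuum model of acetonitrile at B3LYP-D3(BJ)/def2-SVP, in electronic energy, moves the barrier, counted from the separated molecules, by 0.3 kcal/mol, which counts as about the same. For the other solvent, going from the gas phase to the SMD (solvation model based on density) continuum model of toluene at B3LYP-D3(BJ)/def2-SVP, in electronic energy, moves the barrier, counted from the separated molecules, by 0.1 kcal/mol, which counts as about the same.

What remains is the far side of the step, where the ring product gives a -76.7 kcal/mol reaction energy in electronic energy between the separate, relaxed molecules of the two sides at ωB97M-V/def2-TZVP//B3LYP-D3(BJ)/def2-SVP in the gas phase. The blind forecast of -56.0 kcal/mol for the reaction energy in electronic energy between the separate, relaxed molecules of the two sides at ωB97M-V/def2-TZVP//B3LYP-D3(BJ)/def2-SVP in the gas phase lies 20.7 kcal/mol over the calculated value.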